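I look at the drawing and commit to what it shows: `N(C[CH:1]=[CH2:6])(CC=C)C(N/N=C(\CC)C)=S.C1([C:4]#[N+:2][O-:9])CCCCC1>>S=C(N/N=C(\CC)C)N(C[C@H:1]1[O:9][N:2]=[C:4](C2CCCCC2)[CH2:6]1)CC=C`. C1 is the inner alkene carbon, and it carries the methylene bound to the thiourea nitrogen. C6 is the terminal methylene of that alkene, with no other group on it. C4 is the nitrile oxide carbon. It carries the cyclohexyl ring and is triple-bonded to N2 as drawn. N2 bears O9, which has the formal negative charge. The thiourea nitrogen also carries a second allyl arm, and that arm is drawn unchanged. The hydrazone side is drawn unchanged too.

What must change? C6-C4 must form. C1-O9 must form. C6-C1 turns into a single bond in the product, and C4-N2 turns into a double bond. The product carries a new five-membered ring.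

This is a cycloaddition of a nitrile oxide to a terminal alkene.

The forecaster saw the structures, the changing bonds, the method and what was asked, and no number. The forecaster reasoned that the alkene would give no strong polar acceleration. It reasoned that the nitrile oxide should be reactive because its linear dipole bends readily. It judged that a strongly exothermic step should have an early transition state. It thought that weak contacts between the partners would be partly lost at the ordered transition state. It concluded that this loss should raise the barrier. It expected the polarisable thiourea to keep some of these contacts.

The forecaster expected both new bonds to be long at the transition state. It reasoned that C6-C4 should be the shorter bond because the largest orbital overlap should lie there on the unsubstituted C6. It reasoned that C1-O9 should remain longer because the compact oxygen terminus would close later.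

Now I turn to the calculation. The neural network potential OrbMol v2 gave both geometries and energies. The potential was trained to match ωB97M-V/def2-TZVPD. A small network taught on related steps at the potential's target DFT level corrected geometries and energies alike. The zero is the complex of the two partners, in gas-phase electronic energy.

I go to the saddle point. There I read C6-C4 at 2.17 Å and C1-O9 at 2.34 Å at the transition state. For the carbon-carbon bond, the guess of 2.22 Å for C6-C4 turned out 0.05 Å too long. The forecast of 2.37 Å for C1-O9 ended up 0.03 Å too long.

How far have the bonds changed? GFN2-xTB supplied both the charges and the Wiberg bond orders. The two forming bonds show a C6-C4 bond order of 0.26 at the saddle point and a C1-O9 bond order of 0.17. Inside the partners I note a C6-C1 bond order of 1.70, a C4-N2 bond order of 2.12 and an N2-O9 bond order of 1.35.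

How high is the climb? I write down an activation barrier of 17.2 kcal/mol. The blind guess of 15.0 kcal/mol for the barrier turned out 2.2 kcal/mol too low. Just one starting conformer and arrangement of the partners was followed.

Where does the step finish? For the product I note a reaction energy of -46.6 kcal/mol between the two end minima.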